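In `C[N+:1](=[CH2:6])[N-:9]C(=O)C(F)(F)F.COC[CH:3]=[CH2:2]>>COC[C@@H:3]1[CH2:6][N:1](C)[N:9](C(=O)C(F)(F)F)[CH2:2]1`, the left-hand molecule carries a methyl group on N1, which bears the formal positive charge and is double-bonded to the methylene carbon C6. Next to N1 stands N9, with the formal negative charge and a trifluoroacetyl group. In the alkene, C3 carries a methoxymethyl group, and C2 is a methylene end.

What has to change on the way to `COC[C@@H:3]1[CH2:6][N:1](C)[N:9](C(=O)C(F)(F)F)[CH2:2]1`? Two bonds form, C6-C3 and N9-C2. C6-N1 drops to a single bond, and C3-C2 drops to a single bond. As drawn, from left to right, this step is a 1,3-dipolar cycloaddition of an azomethine imine to an alkene.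

How high is the barrier at the exo saddle point, and what happens to that number when the kind of energy or the level of theory changes? Here the level is ωB97M-V/def2-TZVP//B3LYP-D3(BJ)/def2-SVP in the gas phase, energies are told in electronic energy and a barrier is measured from the separated molecules, save where something else is named. The climb comes out as a barrier of 11.1 kcal/mol in electronic energy above the separated molecules at ωB97M-V/def2-TZVP//B3LYP-D3(BJ)/def2-SVP in the gas phase.

What does the zero-point term do to this figure? The same saddle point stands at a barrier of 12.8 kcal/mol in electronic energy with zero-point energy above the separated molecules at ωB97M-V/def2-TZVP//B3LYP-D3(BJ)/def2-SVP in the gas phase. The next kind of energy is enthalpy, and here the calculation has a barrier of 12.2 kcal/mol in enthalpy above the separated molecules at ωB97M-V/def2-TZVP//B3LYP-D3(BJ)/def2-SVP in the gas phase.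

And in free energy? The harmonic treatment yields a barrier of 26.5 kcal/mol in free energy (harmonic, 1 atm) above the separated molecules at ωB97M-V/def2-TZVP//B3LYP-D3(BJ)/def2-SVP in the gas phase. In the treatment of low modes after Grimme, each vibration's entropy lies between that of a harmonic oscillator and that of a free rotor, the softer the vibration the closer to the rotor, while zero-point energy and enthalpy stay harmonic. This treatment yields a barrier of 26.9 kcal/mol in free energy (low modes after Grimme, 1 atm) above the separated molecules at ωB97M-V/def2-TZVP//B3LYP-D3(BJ)/def2-SVP in the gas phase.

What remains is the standard state. With harmonic modes, the saddle point now has a barrier of 24.6 kcal/mol in free energy (harmonic, 1 M) above the separated molecules at ωB97M-V/def2-TZVP//B3LYP-D3(BJ)/def2-SVP in the gas phase. With the Grimme treatment, it has a barrier of 25.0 kcal/mol in free energy (low modes after Grimme, 1 M) above the separated molecules at ωB97M-V/def2-TZVP//B3LYP-D3(BJ)/def2-SVP in the gas phase.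

How do these passages look on the method that built the geometries? Going from electronic energy to electronic energy with zero-point energy at B3LYP-D3(BJ)/def2-SVP in the gas phase raises the barrier, counted from the separated molecules, by 1.7 kcal/mol. For the harmonic case, going from electronic energy to free energy (harmonic, 1 atm) at B3LYP-D3(BJ)/def2-SVP in the gas phase raises the barrier, counted from the separated molecules, by 15.4 kcal/mol. For the Grimme case, going from electronic energy to free energy (low modes after Grimme, 1 M) at B3LYP-D3(BJ)/def2-SVP in the gas phase raises the barrier, counted from the separated molecules, by 13.9 kcal/mol.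

One question is left for the barrier: what do other levels of theory give for these same geometries? Level after level on the same structures (the saddle point and the minima on both sides, from B3LYP-D3(BJ)/def2-SVP), the barrier in electronic energy above the separated molecules in the gas phase reads 5.0 kcal/mol at B3LYP-D3(BJ)/def2-SVP, 9.6 kcal/mol at ωB97X-D/6-311+G(d,p), 8.0 kcal/mol at ωB97X-D/def2-SVP and 11.1 kcal/mol at ωB97M-V/def2-TZVP. Measured against the geometry's own level, going from B3LYP-D3(BJ)/def2-SVP to ωB97X-D/def2-SVP//B3LYP-D3(BJ)/def2-SVP, in electronic energy in the gas phase, raises the barrier, counted from the separated molecules, by 3.0 kcal/mol. With the other basis set, going from B3LYP-D3(BJ)/def2-SVP to ωB97X-D/6-311+G(d,p)//B3LYP-D3(BJ)/def2-SVP, in electronic energy in the gas phase, raises the barrier, counted from the separated molecules, by 4.6 kcal/mol.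

Where does the step lead?

The step has a -43.0 kcal/mol reaction energy in electronic energy between the minima at the two ends of the path at ωB97M-V/def2-TZVP//B3LYP-D3(BJ)/def2-SVP in the gas phase.

The path shows a -40.4 kcal/mol reaction energy in electronic energy between the minima at the two ends of the path at B3LYP-D3(BJ)/def2-SVP in the gas phase.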